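Which bonds have to be made and broken in `C[CH:3]=[N+:9]=[N-:7].CC1(C)CC(C)(C)[C:8]1=[S:5]>>CC1(C)CC(C)(C)[C:8]12[N:7]=[N:9][C@@H:3](C)[S:5]2`?

The step drawn here, read from left to right, is a 1,3-dipolar cycloaddition of a diazo compound to a thiocarbonyl group.

C3-S5 and N7-C8 are the two new bonds. C3-N9 drops to a single bond, and S5-C8 drops to a single bond; neither of these pairs of atoms comes apart.

Now take the molecules one at a time. On the left, the diazo compound is a chain of C3, N9 and N7, with a formal plus charge on N9 and a formal minus charge on N7. C3 bears a methyl group and one hydrogen. Its partner is a thioketone: C8 carries a double bond to S5 and belongs to a four-membered carbon ring. Each of the two ring neighbours of C8 bears two methyl groups, and the fourth ring atom is a methylene.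

On the right stands a single molecule with no formal charges. Its five-membered ring runs from C3 to S5, on to C8, then N7 and N9, and back to C3. C8 is a spiro centre, shared with the four-membered ring and bonded to S5, N7 and two ring carbons. C3 is a stereocentre as drawn, bonded to S5, N9, a methyl group and a hydrogen.

The energies are electronic, in the gas phase; the two levels differ in how the energy is computed, not in the structures: the geometries are those of B3LYP-D3(BJ)/def2-SVP; each reaction energy is taken between the separate, relaxed molecules of the two sides. From B3LYP/def2-SVP to B3LYP-D3(BJ)/def2-SVP this step's reaction energy goes from -22.5 kcal/mol to -31.7 kcal/mol: the reaction energy shifts by -9.2 kcal/mol. Among the 71 steps counted for this class, the shift has a median of -8.1 kcal/mol, eight of ten from -9.5 kcal/mol to -6.2 kcal/mol; this step, one of those counted, lies inside that span. With a further step of this class in hand, its reaction energy at B3LYP/def2-SVP less 8.1 kcal/mol stands for the one at B3LYP-D3(BJ)/def2-SVP; 1.9 kcal/mol is the margin, that span's farthest reach from its median; that margin is on the change of level alone. Applied to this step, the rule turns -22.5 kcal/mol into -30.6 kcal/mol (less 8.1 kcal/mol), where B3LYP-D3(BJ)/def2-SVP gives -31.7 kcal/mol; the two values lie 1.1 kcal/mol apart, inside the margin.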